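`C/[CH:6]=[N+:2](/C)[O-:4].FC(F)[C:8]1=[CH:9]CCC1`

Let us begin with the ring of five atoms at the saddle point, C6, N2, O4, C8 and C9, and write the step on the board so that we can read those atoms off the structures: `C/[CH:6]=[N+:2](/C)[O-:4].FC(F)[C:8]1=[CH:9]CCC1>>C[C@H:6]1[N:2](C)[O:4][C@:8]2(C(F)F)CCC[C@H:9]12`.

The step drawn here, read from left to right, is a 1,3-dipolar cycloaddition of a nitrone to an alkene. The ring that holds the reacting double bond sits under the dipole's middle atom, and the group on that ring's reacting carbon points away from that atom.

Now we walk around the structures. C6 carries a methyl group and a hydrogen and is double-bonded to N2. N2 carries the positive formal charge, a second methyl group and O4, which carries the negative formal charge. On the other partner, C8 and C9 are the two ring carbons of the double bond, and C8 carries the difluoromethyl group. In the product, C6-C9 is a new bond and O4-C8 is a new bond, so two bonds form and a new ring closes through N2. C6-N2 drops to a single bond, and C9-C8 drops to a single bond.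

The saddle point and the minima on both sides are optimised at B3LYP-D3(BJ)/def2-SVP, and every other level on our board is a single point on those geometries. So we have two questions. How high is the climb to the saddle point at each level? And what does each level give for the reaction energy?

The level is B3LYP-D3(BJ)/def2-SVP in the gas phase, the energies are given in electronic energy and a barrier is counted from the separated molecules, unless something else is named. Our starting entry on the board is an 8.9 kcal/mol barrier at B3LYP-D3(BJ)/def2-SVP in the gas phase, in electronic energy, above the separated molecules. With the basis set changed and the functional kept, the calculation on those geometries gives a 9.1 kcal/mol barrier at B3LYP-D3(BJ)/6-31G(d)//B3LYP-D3(BJ)/def2-SVP in the gas phase, in electronic energy, above the separated molecules. A different functional with a different basis set gives an 18.3 kcal/mol barrier at M06-2X/def2-TZVP//B3LYP-D3(BJ)/def2-SVP in the gas phase, in electronic energy, above the separated molecules. The remaining level on the board gives a 16.8 kcal/mol barrier at ωB97M-V/def2-TZVP//B3LYP-D3(BJ)/def2-SVP in the gas phase, in electronic energy, above the separated molecules.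

Now the other end of the step, the product `C[C@@H]1[C@H]2CCC[C@@]2(C(F)F)ON1C`. We start this column with a reaction energy of -33.9 kcal/mol at B3LYP-D3(BJ)/def2-SVP in the gas phase, in electronic energy, between the separate, relaxed molecules of the two sides. The changed basis set gives a reaction energy of -35.0 kcal/mol at B3LYP-D3(BJ)/6-31G(d)//B3LYP-D3(BJ)/def2-SVP in the gas phase, in electronic energy, between the separate, relaxed molecules of the two sides. Beside it we write a reaction energy of -34.7 kcal/mol at M06-2X/def2-TZVP//B3LYP-D3(BJ)/def2-SVP in the gas phase, in electronic energy, between the separate, relaxed molecules of the two sides, and then a reaction energy of -36.9 kcal/mol at ωB97M-V/def2-TZVP//B3LYP-D3(BJ)/def2-SVP in the gas phase, in electronic energy, between the separate, relaxed molecules of the two sides.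

Back to the barriers, and we set each one against our starting entry, in the same order. For the changed basis set, from B3LYP-D3(BJ)/def2-SVP to B3LYP-D3(BJ)/6-31G(d)//B3LYP-D3(BJ)/def2-SVP the barrier, counted from the separated molecules, moves by 0.2 kcal/mol: the two values count as about the same; both barriers are in electronic energy in the gas phase. For the next level, from B3LYP-D3(BJ)/def2-SVP to M06-2X/def2-TZVP//B3LYP-D3(BJ)/def2-SVP the barrier, counted from the separated molecules, rises by 9.4 kcal/mol; both barriers are in electronic energy in the gas phase. And for the remaining one, from B3LYP-D3(BJ)/def2-SVP to ωB97M-V/def2-TZVP//B3LYP-D3(BJ)/def2-SVP the barrier, counted from the separated molecules, rises by 7.9 kcal/mol; both barriers are in electronic energy in the gas phase.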